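`CC(=O)/[CH:2]=[C:4](/[C:5](C)=O)[NH2:1]`

Notes to self on the acetyl shift. Two bonds are redrawn: C5-C2 forms and C4-C5 breaks. C5 is the carbonyl carbon of an acetyl group, and it moves from one alkene carbon to the neighbouring one.

The starting material is `CC(=O)/[CH:2]=[C:4](/[C:5](C)=O)[NH2:1]`. C4 carries the amino nitrogen N1 and the acetyl carbon C5, and it is double-bonded to C2. C2 carries one hydrogen and the other acetyl group. The product is `CC(=O)[CH:2]([C:5](C)=O)[C-:4]=[NH2+:1]`. There C2 holds both acetyl groups and its hydrogen, and it is joined to C4 by a single bond as drawn. C4 is left with two neighbours only, C2 and N1, and is written with a negative formal charge next to a positive N1. In the drawings C4-C2 drops to a single bond and C4-N1 rises to a double bond.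

C2, C4 and C5 are the three atoms involved in the shift, so the reacting atoms close a ring of three atoms at the transition state.

Questions to carry along the path. How many stages does the path have? Where in the stretch of bond change does the transition state lie? Which of the two carbon-carbon bonds to C5 has come further there? How high is the climb, and what is the energy where the bond changes end?

Conventions, so I do not mix them up later: by bond order is meant the Wiberg bond order in the IAO basis, by charge the IAO charge. Also, the level is B3LYP-D3(BJ)/def2-SVP in the gas phase and the energies are given in electronic energy, unless something else is named; a barrier is counted from the minimum at the reactant end of the path.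

On the overall form, the path has a single stage.

Now walk along it. The thing to look at is C5 and its two distances, one to C2 and one to C4. The calculation gives a point in the middle of the stretch: at 50% of the stretch of the path in which the bonds change the electronic energy at B3LYP-D3(BJ)/def2-SVP in the gas phase is 60.7 kcal/mol above the minimum at the reactant end of the path, with C5-C2 at 1.82 Å (bond order 0.45), C4-C5 at 1.66 Å (0.74).

Next, the top. The calculation finds that the transition state comes at 64% of the stretch of the path in which the bonds change, and judged by how far the bond changes have come, the transition state is central. As for the two bonds to C5 at that point, C5-C2 is further along than C4-C5 at the transition state.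

The height of the climb comes out of the calculation as a barrier in electronic energy above the minimum at the reactant end of the path at B3LYP-D3(BJ)/def2-SVP in the gas phase that comes to 64.4 kcal/mol. With single-point energies on the same geometries the calculation gives a barrier in electronic energy above the minimum at the reactant end of the path at ωB97M-V/def2-TZVP//B3LYP-D3(BJ)/def2-SVP in the gas phase that comes to 62.5 kcal/mol.

What remains is the product end. Look again at C5 and its distances to C2 and C4, and at the energy where the bond changes are finishing. The calculation gives this: at 99% of the stretch of the path in which the bonds change the electronic energy at B3LYP-D3(BJ)/def2-SVP in the gas phase is 56.2 kcal/mol above the minimum at the reactant end of the path, with C5-C2 at 1.56 Å (bond order 0.89), C4-C5 at 2.20 Å (0.09).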